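Could you walk me through which bonds have to be made and broken in `Fc1c(F)c(F)c([C:1]#[CH:6])c(F)c1F.C1CO[BH:7]O1>>Fc1c(F)c(F)c(/[CH:1]=[CH:6]/[B:7]2OCCO2)c(F)c1F`, and what sits at each reacting atom?

Two bonds form here, C6-B7 and C1-H7, and one breaks, B7-H7. As drawn, from left to right, this step is a hydroboration of an alkyne by a free monomeric borane, boron and hydrogen adding to one side over four centres. Take the alkyne `[CH:6]#[C:1]c1c(F)c(F)c(F)c(F)c1F` next. Its triple bond runs between C1 and C6. C1 carries a benzene ring, and the other five positions of that ring each hold a fluorine atom. C6 is the terminal carbon of the alkyne, and it carries one hydrogen atom. Now turn to the borane `[BH:7]1OCCO1`. Its boron atom, B7, belongs to a five-membered ring made up of B7, two oxygen atoms and two methylene carbons. Each oxygen is bonded to B7 and to one methylene carbon, and the two methylene carbons are bonded to each other. Beyond its two ring oxygens, B7 bears H7, and the drawing shows no further group on boron. In the product `Fc1c(F)c(F)c(/[CH:1]=[CH:6]/[B:7]2OCCO2)c(F)c1F`, C6-C1 is drawn as a double bond, where the alkyne has a triple bond. C1 now bears the former H7 and the fluorinated ring, C6 bears its hydrogen and the boron ring, and B7 is bonded to C6 in place of H7. The fluorinated ring and the boron ring stand on opposite sides of the new double bond.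

Electronic energies in the gas phase, barriers from the separated molecules; both levels on geometries from B3LYP-D3(BJ)/def2-SVP. This step's barrier reads 39.8 kcal/mol at M06-2X/def2-TZVP and 38.3 kcal/mol at ωB97M-V/def2-TZVP, a move by -1.5 kcal/mol. The median move among 126 steps of its class computed alike is -0.7 kcal/mol; the middle eight tenths reach from -1.6 kcal/mol to -0.2 kcal/mol: this step lies inside that span. The class's median move, -0.7 kcal/mol, is smaller than the allowance, so it is the allowance that counts; for a next step computed alike, put the ωB97M-V/def2-TZVP barrier at the M06-2X/def2-TZVP barrier plus the class's median, allowance 0.9 kcal/mol: in the class itself that held for eight of ten or more of the steps. Left as it stands, this step's 39.8 kcal/mol at M06-2X/def2-TZVP lies 1.5 kcal/mol from its barrier at ωB97M-V/def2-TZVP; with the median added the sum reads 39.1 kcal/mol and misses by 0.8 kcal/mol: within the allowance. This step belongs to the 126 steps counted.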